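`COC(=O)[CH:4]=[N+:9]=[N-:7].NC(=O)[CH:5]=[CH2:2]`

Read off the drawn reaction, one carbonyl carbon stands on C4 and another on C5: `COC(=O)[CH:4]=[N+:9]=[N-:7].NC(=O)[CH:5]=[CH2:2]>>COC(=O)[C@H:4]1[N:9]=[N:7][CH2:2][C@H:5]1C(N)=O`. As drawn, from left to right, this step is a 1,3-dipolar cycloaddition of a diazo compound to an alkene.

The molecule on the left is methyl diazoacetate. Its chain of reacting atoms runs C4, N9, N7. C4 bears one hydrogen and the methyl ester group, N9 carries the formal positive charge, and N7, at the end of the chain, carries the formal negative charge. The partner is acrylamide, whose carbon-carbon double bond joins C5 and C2. C5 bears one hydrogen and the primary amide group, while C2 is a methylene end with two hydrogens. Both groups are attached through their carbonyl carbons. The ester group and the amide group therefore stand on the two carbons that become bonded to each other, and neither group stands on C2 or on a nitrogen.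

Two bonds form, one at each end of the three-atom chain. C4-C5 joins the two carbons that bear the carbonyl groups, and N7-C2 joins the terminal nitrogen to the methylene end. C4-N9 drops to a single bond, and C5-C2 drops to a single bond. The product holds every atom of both molecules. It is an uncharged ring of five atoms, C4, N9, N7, C2 and C5, with a double bond between the two nitrogens. C4 and C5 are now ring stereocentres, each with one hydrogen and its carbonyl group, and C2 is a ring methylene group.

The geometries come from B3LYP-D3(BJ)/def2-SVP; the barriers, electronic energies in the gas phase, count from the separated molecules. 10.1 kcal/mol at B3LYP-D3(BJ)/def2-SVP, 14.6 kcal/mol at B3LYP-D3(BJ)/def2-TZVP: this step's barrier moves by +4.5 kcal/mol between the two. For that change the class's median is +2.9 kcal/mol over 633 steps computed alike; eight of ten lie between +2.1 kcal/mol and +4.3 kcal/mol; this step lies over the upper end of that span. In eight of ten or more of these steps the class's median, added to the barrier at B3LYP-D3(BJ)/def2-SVP, gave the barrier at B3LYP-D3(BJ)/def2-TZVP to within 1.4 kcal/mol: on a next step of the class computed alike allow for that much. For this step the sum did not come within the allowance: 13.0 kcal/mol, 1.6 kcal/mol from its barrier at B3LYP-D3(BJ)/def2-TZVP.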